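`[CoH:3]<-1(<-[C-]#[O+])(<-[CH:5](=[CH2:1]1)C[C@@H]1CC(C)=CC(=N1)N)(<-[C-]#[O+])<-[P:4](C)(C)c1ccccc1`

Next to Co3 sit the hydrogen H3 and the terminal alkene C5-C1, whose far end carries a cyclic amidine with a methyl group on its ring. Here is the step, start and end: `[CoH:3]<-1(<-[C-]#[O+])(<-[CH:5](=[CH2:1]1)C[C@@H]1CC(C)=CC(=N1)N)(<-[C-]#[O+])<-[P:4](C)(C)c1ccccc1>>[Co:3](<-[C-]#[O+])(<-[C-]#[O+])([C@H:5](C[C@H]1N=C(C=C(C)C1)N)[CH3:1])<-[P:4](C)(c1ccccc1)C`. At the start Co3 holds dimethylphenylphosphine and two carbon monoxide ligands. What happens here is an insertion of an alkene into a cobalt-hydrogen bond that gives the branched alkyl. C1-H3 forms, and Co3-H3 and Co3-C1 pass into an agostic contact. Watch H3, C1 and C5: the drawn end puts C5 on Co3 as the alkyl carbon and turns C1 into a methyl group, while the amidine ring, P4 and the carbonyl groups ride along. The ring nitrogen and the amino group hold no bond to Co3 in either drawing. The origin of the coordinates and energies is OrbMol v2, a neural network potential; OrbMol v2 was fitted to ωB97M-V/def2-TZVPD, and a small network taught at that level on like steps corrected both geometries and energies. The drawing leaves several matters open. How does the alkene sit at the start? The alkene starts turned across the bond from Co3 to H3 and must line up on the way. Where does the phosphine stand as the step runs? At the start P4 stands opposite H3 on Co3, and at the end it stands beside H3. Does the new methyl group part from the metal at the end? Though it is not drawn, at the end H3 and C1 are still held by Co3, an agostic contact. Which spin state carries the step? All three points were treated with paired spins, as a singlet. Were other ligand arrangements or other groups of the molecule tried? One arrangement of the ligands was computed. No other reactive group of the molecule was examined. Now the geometry, starting with the atoms that move. Co3-H3 runs from 1.46 Å in the reactant form to 1.50 Å in the transition structure and to 1.75 Å in the product form. Co3-C1 is 2.06 Å in the reactant form, 2.10 Å at the transition state and 2.20 Å in the product form. C1-H3 goes from 1.62 Å in the transition state to 1.16 Å in the product form. Then the atoms that come along. In the reactant form C5-C1 is 1.40 Å, at the transition state 1.41 Å, in the product form 1.50 Å. Co3-C5 moves from 2.07 Å at the saddle point to 1.96 Å in the product form. The rest of the frame follows. Co3-P4 is 2.21 Å in the reactant form, 2.17 Å in the transition state and 2.17 Å in the product form. The angle C5-Co3-H3 measures 87° at the transition state. Energies come last. Counting starts at the first minimum, in gas-phase electronic energy. The forward step has a barrier that comes to 8.1 kcal/mol. One starting conformer lies behind the barrier. The product form faces a return barrier of 6.8 kcal/mol. Counted from the start, the final form is 1.3 kcal/mol higher. Zero-point energy is missing from the electronic energies, and a hydrogen moves in this step. The drawing fixed which carbon ends on cobalt, and the calculation did not choose it.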